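A methoxy group, an amino group, a methyl group and a hydroxyl group sit on or next to the reacting atoms of `C[O:9][CH2:4][C:6](C)(N)[CH2:3]O>>C[O:9][C:6](C)(N)[CH2:4][CH2:3]O`. This step is classed by the bonds that change in it: a carbon-carbon bond forms, a carbon-oxygen bond forms, a carbon-carbon bond breaks and a carbon-oxygen bond breaks; the other members are steps that start from one molecule, taken from two public data sets and computed anew, that share this pattern. The class takes in which changing bonds share an atom and leaves out all else in a structure; in size the members go up to 10 non-hydrogen atoms. The reactant is an open-chain isomer of the product. C6 is its branching carbon: it carries a methyl group and an amino group, and it is bonded to the two methylene carbons C3 and C4. C3 bears a hydroxyl group. C4 bears O9, the ether oxygen, and the other bond of O9 goes to a methyl group. The two methylene carbons are separated by C6 in the reactant, and O9 stands two bonds away from C6 through C4. Two bonds break between these atoms: C6-C3 and C4-O9. Two bonds form: C4-C3 and C6-O9. At the saddle point the reacting atoms C3, C4, C6 and O9 form a ring of four atoms. What is new in the product is a methoxy group on C6, which there carries oxygen and nitrogen on the same carbon beside its methyl group and C4, and a link from C4 to C3, which gives a two-carbon arm with the hydroxyl group at its end. Electronic energies in the gas phase, barriers from the minimum at the reactant end of the path; both levels on geometries from B3LYP-D3(BJ)/def2-SVP. This step's barrier is 93.8 kcal/mol at M06-2X/def2-TZVP and 92.1 kcal/mol at ωB97M-V/def2-TZVP: it moves by -1.7 kcal/mol. Among the 95 steps of its class computed alike the median move is -1.0 kcal/mol; between -2.8 kcal/mol and -0.1 kcal/mol lie eight of ten: this step lies inside that span. A median move of -1.0 kcal/mol is less than the scatter around it: the allowance counts for more than the median; the barrier at ωB97M-V/def2-TZVP of a next step computed alike is estimated by its barrier at M06-2X/def2-TZVP with the class's median added, give or take 1.8 kcal/mol: it held in eight of ten or more of these steps. Two distances for this step: 1.7 kcal/mol between its barriers at M06-2X/def2-TZVP and at ωB97M-V/def2-TZVP as they stand, 0.7 kcal/mol once the median is added (92.8 kcal/mol): the latter is within the allowance. The 95 steps counted include this step.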